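`[CH:9]#[N+:8][CH2-:2].FC[C:3]#[CH:6]>>FC[C:3]1=[CH:6][CH2:2][N:8]=[CH:9]1`

`[CH:9]#[N+:8][CH2-:2].c1ccc(CC[C:3]#[CH:6])cc1>>c1ccc(CC[C:3]2=[CH:6][CH2:2][N:8]=[CH:9]2)cc1`

Taken from left to right as drawn, the one reaction is a 1,3-dipolar cycloaddition of a nitrile ylide to an alkyne and so is the other.

One change between the two: the fluoro member carries a fluorine atom where the benzyl member carries a benzyl group. Left-hand side of each: the same nitrile ylide, its chain running C9, N8, C2, plus a terminal alkyne with C3 and C6 as its triple-bonded carbons. Right-hand side of each: one molecule holding a five-membered ring. Walking round that ring I meet C3, C6, C2, N8 and C9. New on the right-hand side are two bonds, C9-C3 and C2-C6. No bond is gone outright: nothing breaks as drawn. C3-C6 is a triple bond on the left-hand side and a double bond in the ring. The ylide's carbon-nitrogen triple bond likewise stands as a double bond in the ring. Now the group's place. In both members it sits on a methylene carbon bonded to C3, so it is one atom away from an atom whose bonds change. On the left-hand side that methylene hangs off the alkyne; on the right-hand side it hangs off the ring.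

In the solvent model no structure is relaxed again: reactants and products stand as optimised in the gas phase; either member's reaction energy is a difference between the separate, relaxed molecules of the two sides: right-hand side less left-hand side; neither the kind of energy nor the level changes: each number is an electronic reaction energy at B3LYP-D3(BJ)/def2-SVP; two reaction energies within 1.0 kcal/mol of each other are too close to call; otherwise the more negative one is named as the lower.

In the gas phase the fluoro member shows a reaction energy of -94.5 kcal/mol, the benzyl member one of -92.8 kcal/mol; the fluoro member's reaction energy is the lower of the two, by 1.7 kcal/mol.

In a conductor-like polarizable continuum model of acetonitrile the reaction energy of the fluoro member is -93.2 kcal/mol and that of the benzyl member -91.2 kcal/mol; the two differ by 2.0 kcal/mol, with the fluoro member the lower.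

Run the benzyl member's reaction forwards and the fluoro member's backwards, on paper: the energy of that exchange is the benzyl member's reaction energy less the fluoro member's.

Between the gas phase and the conductor-like model of acetonitrile the shifts in reaction energy are +1.3 kcal/mol for the fluoro member, +1.6 kcal/mol for the benzyl member; the difference reads +1.7 kcal/mol in the gas phase and +2.0 kcal/mol in the conductor-like model of acetonitrile and so changes by 0.3 kcal/mol.

In this class, where 175 pairs of 187 reactions are counted, signs aside, the median is 1.0 kcal/mol for a reaction energy's shift and 0.3 kcal/mol for a difference's change, and 0.6 kcal/mol bounds the change in eight pairs out of ten; a lower member is named in the gas phase in 99 pairs; in the conductor-like model of acetonitrile that member stays lower in 87, gives way in none, and the call is too close in 12; that count includes this pair.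

If a further pair from the class is to be judged, take the difference as it stands in the gas phase and use that value in the conductor-like model of acetonitrile: eight pairs out of ten stay within 0.6 kcal/mol; the ranking is kept in 87 of 99 ranked pairs; the 0.3 kcal/mol of a difference compares with 1.0 kcal/mol for a reaction energy on its own: at least double; what is measured is the change of medium, not the error of the continuum model.

In this pair the difference changes by 0.3 kcal/mol, within the rule's 0.6 kcal/mol; the ranking is the same both times: the fluoro member lies lower in the gas phase and in the conductor-like model of acetonitrile.

How often such an estimate holds was counted on some computed cases of the class; for further cases it may hold less often.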